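The forecaster thought first about the two ends of the dipole. The step in question, as drawn, is `COC(=O)[N-:7][N+:3](C)=[CH2:6].COC(=O)[CH:5]=[CH2:8]>>COC(=O)[N:7]1[N:3](C)[CH2:6][C@@H:5](C(=O)OC)[CH2:8]1`. As drawn, from left to right, this step is a 1,3-dipolar cycloaddition of an azomethine imine to an alkene. Here partner A is `[CH2:6]=[N+:3](C)[N-:7]C(=O)OC`, which bears N3, C6 and N7, and partner B is `[CH2:8]=[CH:5]C(=O)OC`, which bears C5 and C8. In partner A, N3 carries the methyl group and a formal positive charge, and it stands between the methylene end C6 and N7, which carries the methoxycarbonyl group and a formal negative charge. In partner B, C5 carries the ester group and C8 is the methylene end. Two bonds form, C6-C5 and N7-C8. C6-N3 drops to a single bond, and C5-C8 drops to a single bond. The drawn product is a five-membered ring that keeps both nitrogens side by side.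

The forecaster reasoned that N7 would be the nucleophilic end of the dipole and C6 its electrophilic end. It reasoned that N7 would reach toward C8 while C6 would meet C5. The forecaster judged that the group on N7 would damp that nitrogen's nucleophilicity. It expected N7-C8 to be a short contact at the transition state and C6-C5 a noticeably longer one. The forecaster thought partner A fairly reactive and partner B a good dipolarophile. It expected a low barrier from that pairing. The forecaster reasoned that two sigma bonds would be gained for two pi bonds; it concluded that the transition state should stand early.

Now to the computed path. The path runs in one stage, and the optimised saddle point has a single imaginary frequency of 271i cm-1. The carbon-carbon contact comes to C6-C5 at 2.44 Å at the transition state. The forecast of 2.40 Å for C6-C5 proved 0.04 Å too short, which counts as a hit. On the nitrogen side the same structure has N7-C8 at 2.08 Å. The forecast of 2.15 Å for N7-C8 proved 0.07 Å too long, which counts as a hit. For comparison, the ring closes with C6-C5 at 1.56 Å at the product end of the path and N7-C8 at 1.47 Å.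

The frontier orbitals of the free partners are the next thing to look at. The gap from the HOMO of partner B to the LUMO of partner A at B3LYP-D3(BJ)/def2-SVP, 6.0 eV, is larger than the gap from the HOMO of partner A to the LUMO of partner B at B3LYP-D3(BJ)/def2-SVP, 4.6 eV.

Energies now enter the account. Unless something else is named, an energy here is an electronic energy at ωB97M-V/def2-TZVP on geometries from B3LYP-D3(BJ)/def2-SVP in the gas phase and a barrier is counted from the separated molecules. For the step as a whole the calculation arrives at a reaction energy that comes to -51.3 kcal/mol between the separate, relaxed molecules of the two sides, in electronic energy at ωB97M-V/def2-TZVP//B3LYP-D3(BJ)/def2-SVP in the gas phase. Bringing each partner into its saddle-point shape has a price. The electronic distortion energy of partner A at B3LYP-D3(BJ)/def2-SVP in the gas phase, 6.6 kcal/mol, and that of partner B, 5.9 kcal/mol, are about the same. Set against that price stands an electronic interaction energy of -19.6 kcal/mol between the two distorted partners at the transition state at B3LYP-D3(BJ)/def2-SVP in the gas phase.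

How high is the saddle point itself? A first figure is a barrier that comes to 2.8 kcal/mol above the separated molecules, in electronic energy at B3LYP/6-31G(d)//B3LYP-D3(BJ)/def2-SVP in the gas phase. Next comes a barrier that comes to 5.6 kcal/mol above the complex of the two partners, in electronic energy at ωB97M-V/def2-TZVP//B3LYP-D3(BJ)/def2-SVP in the gas phase. The last figure is a barrier that comes to -1.3 kcal/mol above the separated molecules, in electronic energy at ωB97M-V/def2-TZVP//B3LYP-D3(BJ)/def2-SVP in the gas phase. The blind forecast of 12.0 kcal/mol for the barrier in electronic energy above the separated molecules at ωB97M-V/def2-TZVP//B3LYP-D3(BJ)/def2-SVP in the gas phase proved 13.3 kcal/mol too high. Counted from the separated molecules this barrier is negative: the two first bind to a complex 6.9 kcal/mol below them, and the saddle point still lies below where they started.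

There remains the question of how far the bonds have changed at the saddle point. Charges are IAO charges and bond orders are Wiberg bond orders in the IAO basis, at B3LYP-D3(BJ)/def2-SVP. The two new bonds show a C6-C5 bond order of 0.24 at the transition state and an N7-C8 bond order of 0.38. The same structure also has a C6-N3 bond order of 1.48 and a C5-C8 bond order of 1.50. Between the partners, partner A has given up 0.13 e of charge at the transition state, and partner B has taken up 0.13 e of charge at the transition state. Expressed as progress, C6-C5 stands at 22% of its change in bond order at the transition state, and N7-C8 stands at 34% of its change in bond order. On average the two forming bonds stand at 28% of their change in bond order. On the position along the path, the blind forecast that the transition state would be early holds: the saddle point is early.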